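Look first at what sits on the reacting atoms. In `O=[C:6]=[CH:1]Br` the terminal carbon C1 carries a bromine and a hydrogen. Its neighbour C6 carries a doubly bonded oxygen, and two double bonds meet at C6. In `[O:8]=[CH:4]CC1OCCO1` the aldehyde carbon C4 carries a hydrogen and a methylene group, and O8 is the aldehyde oxygen. That methylene group ends on a five-membered ring with two oxygens. What has to happen? C1-C4 forms and C6-O8 forms, while C1-C6 drops to a single bond and C4-O8 drops to a single bond. The bromine stays on C1 and the side chain stays on C4. The product `O=C1O[C@@H](CC2OCCO2)[C@@H]1Br` holds a four-membered ring.

What would you expect from these structures alone? The forecaster reasoned that C6 should be strongly electrophilic. It reasoned that the bromine on C1 would sharpen that electrophilicity. The lone pair of O8 should reach C6 as the first event, and C1 would then swing onto C4 to close the ring. The forecaster pictured negative charge spreading over the ketene oxygen and C1 at that stage. It pictured C4 as a cationic centre. The forecaster concluded that the path would run in two stages with no intermediate between them. The forecaster judged that the transition state would be central. The forecaster reasoned that building a four-membered ring and separating charge would both cost energy, and that the bromine would lower this cost somewhat. It expected a barrier that carried both costs.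

Now to the calculation, and first to its conventions. Unless something else is named, an energy here is an electronic energy at B3LYP-D3(BJ)/def2-SVP in the gas phase, and a barrier is counted from the complex of the two partners. By bond order is meant the Wiberg bond order in the IAO basis.

Begin near the reactant end, and look at the two contacts that will become the new bonds. At 2% of the stretch of the path in which the bonds change the electronic energy at B3LYP-D3(BJ)/def2-SVP in the gas phase is 7.7 kcal/mol above the complex of the two partners, with C1-C4 at 2.72 Å (bond order 0.03), C6-O8 at 2.24 Å (0.10).

How high is the pass? The calculation puts the climb at a barrier of 18.6 kcal/mol in electronic energy above the complex of the two partners at B3LYP-D3(BJ)/def2-SVP in the gas phase. Beside it comes a barrier of 21.8 kcal/mol in electronic energy above the complex of the two partners at ωB97M-V/def2-TZVP//B3LYP-D3(BJ)/def2-SVP in the gas phase. The blind forecast of 28.0 kcal/mol for the barrier in electronic energy above the complex of the two partners at B3LYP-D3(BJ)/def2-SVP in the gas phase was 9.4 kcal/mol too high.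

Where on the path is the summit? The transition state comes at 34% of the stretch of the path in which the bonds change. On the position of the saddle point, the blind forecast that the transition state would be central holds: judged by how far the bond changes have come, the transition state is central.

Now move toward the product end and look at the same two contacts again. At 76% of the stretch of the path in which the bonds change the electronic energy at B3LYP-D3(BJ)/def2-SVP in the gas phase is 0.5 kcal/mol above the complex of the two partners, with C1-C4 at 1.76 Å (bond order 0.86), C6-O8 at 1.39 Å (0.94).

Does the path come in one piece or in parts? The blind forecast that the path would run in two stages does not hold: the path runs in one stage.

And do the two new bonds change together or one after the other? The forecast that C6-O8 would change before C1-C4 along the path has the numbers leaning in its favour: they put C6-O8 ahead, though not by enough on every measure for a firm call.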